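`C[C@H:8]1[CH:1]=[C:9](c2ccc(F)cc2)[CH2:2][S:7]1(=O)=O`

C8 carries a methyl group and one hydrogen; it is the stereogenic carbon of `C[C@H:8]1[CH:1]=[C:9](c2ccc(F)cc2)[CH2:2][S:7]1(=O)=O`, and it is bonded to the sulfur atom S7 and to the alkene carbon C1. C1 carries one hydrogen and no other group. C9, the second alkene carbon, carries a para-fluorophenyl group. C2 is a methylene carbon, bonded to C9 and to S7. S7 carries two oxo groups besides its two carbon neighbours. The molecule is a cyclic sulfone with a five-membered ring and one carbon-carbon double bond in that ring. With its reacting atoms labelled it reads `C[C@H:8]1[CH:1]=[C:9](c2ccc(F)cc2)[CH2:2][S:7]1(=O)=O`, and the whole change is written `C[C@H:8]1[CH:1]=[C:9](c2ccc(F)cc2)[CH2:2][S:7]1(=O)=O>>C/[CH:8]=[CH:1]/[C:9](c1ccc(F)cc1)=[CH2:2].O=[S:7]=O`.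

The sulfur atom leaves the ring with both of its oxygen atoms: C8-S7 breaks and C2-S7 breaks in the same step. Within the remaining chain of four carbons, C8-C1 rises to a double bond, C9-C2 rises to a double bond, and C1-C9 drops to a single bond. Two molecules result: sulfur dioxide, `O=S=O`, and the open-chain diene `C=C(/C=C/C)c1ccc(F)cc1`, labelled `C/[CH:8]=[CH:1]/[C:9](c1ccc(F)cc1)=[CH2:2]`. In the diene the methyl group remains on C8, which is now an alkene carbon with one hydrogen and is no longer stereogenic. C1 keeps its hydrogen and stands between the two double bonds. The para-fluorophenyl group remains on C9, the other inner carbon of the diene, and C2 is the methylene end of the chain. Across the double bond between C8 and C1, the methyl group and C9 are drawn trans.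

As drawn, this reaction is a cheletropic loss of sulfur dioxide from a 3-sulfolene to a diene; a card of that class is counted over 36 such reactions that we have computed ourselves, each with a path that joins its two ends; all of them are computed here along the path that forms the new stereogenic double bond in the (E) form, start from a 3-sulfolene with groups at position 2 or 5 and at position 3 or 4, and vary in the group on a double-bond carbon of 3-sulfolene, with a fixed methyl group on the saturated ring carbon on the far side of the double bond; of this reaction the same holds, and the card was counted without it. At ωB97M-V/def2-TZVP//B3LYP-D3(BJ)/def2-SVP in the gas phase, all energies are electronic; a barrier counts from the minimum at the reactant end of the path. Eight of ten barriers of the card lie between 31.3 kcal/mol and 33.3 kcal/mol; the median, 32.4 kcal/mol, is the estimate for this reaction. The card's test on itself: each member is left out in turn and given the median of the others; the mean absolute error is 0.7 kcal/mol, and 97% of the estimates lie within two kcal/mol. This reaction's calculated barrier is 32.2 kcal/mol. Against the card's middle eight tenths this barrier lies inside the span. At 0.2 kcal/mol too high, the estimate's miss is smaller than the card's mean error of 0.7 kcal/mol. At the saddle point, C8-S7: between 2.42 Å and 2.48 Å in eight of ten of the card's reactions, 2.46 Å in their median, which is the estimate, 2.46 Å in the calculation, 0.00 Å apart; C2-S7: between 2.10 Å and 2.20 Å in eight of ten of the card's reactions, 2.14 Å in their median, which is the estimate, 2.12 Å in the calculation, 0.02 Å apart. By how far its bonds have changed, this is a central transition state.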